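Notes to self on one step. The forecaster saw the structures, the bonds that change, the level, the medium and what was asked, and it saw no number from the calculation. All it had to look at is the drawing: `CCC(=O)[C:2]1=[C:8](Cl)[CH2:3][N:5]=[N:7][CH2:1]1>>CCC(=O)[C:2]([C:8](Cl)=[CH2:3])=[CH2:1].[N:5]#[N:7]`.

Reading the left side of it. The ring of `CCC(=O)[C:2]1=[C:8](Cl)[CH2:3][N:5]=[N:7][CH2:1]1` has six members. Going round it, the atoms are C2, C8, C3, N5, N7 and C1. C2 and C8 are joined by a double bond, and N5 and N7 are joined by another. C3 and C1 are the methylene carbons that link the two pairs: N5 is bonded to C3, and N7 is bonded to C1. C2 carries the propanoyl group and C8 carries the chlorine.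

As drawn, from left to right, this step is a retro-Diels-Alder loss of dinitrogen from a 3,6-dihydropyridazine to a diene.

Two bonds break, both between carbon and nitrogen: C3-N5 and C1-N7. On the right of the drawing, C3 and C1 are the terminal methylenes of `[CH2:3]=[C:8](Cl)[C:2](=[CH2:1])C(=O)CC`, with C3-C8 and C2-C1 drawn double and C8-C2 drawn single. N5 and N7 leave as `N#N`.

What can be reasoned from that alone? The forecaster reasoned that losing dinitrogen should make the step strongly exothermic. It argued that this drive should pull the transition state toward the reactant side. It expected the breaking bonds to need only a moderate stretch before the system would be committed to falling apart. The forecaster thought the gain of the nitrogen triple bond and of diene conjugation should keep the barrier down. The forecaster inferred that the carbonyl group on C2 should take up electron density from the C1 end, and that C1-N7 should stretch slightly further than C3-N5. The chlorine-bearing carbon next to C3 was expected to help that bond less. It concluded that the transition state should be early, with the ring still recognisable.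

Now the calculation, one question at a time. How high is the climb? Energies are given in electronic energy at ωB97M-V/def2-TZVP//B3LYP-D3(BJ)/def2-SVP in the gas phase, unless something else is named, and a barrier is counted from the minimum at the reactant end of the path.

Going through the functionals, the barrier in electronic energy above the minimum at the reactant end of the path in the gas phase, always with the saddle point and the minima on both sides as optimised at B3LYP-D3(BJ)/def2-SVP, comes to 11.0 kcal/mol at B3LYP-D3(BJ)/def2-SVP, 9.0 kcal/mol at B3LYP-D3(BJ)/def2-TZVP, 12.5 kcal/mol at M06-2X/def2-TZVP, 16.7 kcal/mol at ωB97X-D/def2-SVP and 13.6 kcal/mol at ωB97M-V/def2-TZVP.

The blind forecast of 31.0 kcal/mol for the barrier in electronic energy above the minimum at the reactant end of the path at ωB97M-V/def2-TZVP//B3LYP-D3(BJ)/def2-SVP in the gas phase lies 17.4 kcal/mol over the calculated value.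

For the whole step, the calculation has a reaction energy of -36.0 kcal/mol in electronic energy between the minima at the two ends of the path at ωB97M-V/def2-TZVP//B3LYP-D3(BJ)/def2-SVP in the gas phase.

What does a surrounding medium do to the climb? Going from the gas phase to the SMD (solvation model based on density) continuum model of acetonitrile at B3LYP-D3(BJ)/def2-SVP, in electronic energy, raises the barrier, counted from the reactant at its lowest located minimum, by 2.7 kcal/mol.

Going from the gas phase to the SMD (solvation model based on density) continuum model of toluene at B3LYP-D3(BJ)/def2-SVP, in electronic energy, raises the barrier, counted from the reactant at its lowest located minimum, by 1.7 kcal/mol.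

On to the geometry of the saddle point, which has a single imaginary frequency of 470i cm-1. Of the stretching of the two breaking bonds in the imaginary mode, C3-N5 makes up 49%, and of the stretching of the two breaking bonds in the imaginary mode, C1-N7 makes up 51%.

Now the two breaking bonds, one at a time. The C3 side of the ring has C3-N5 at 1.51 Å at the reactant end of the path and C3-N5 at 1.99 Å at the transition state.

For this bond, the forecast of 2.16 Å for C3-N5 is 0.17 Å longer than the calculated value.

The C1 side of the ring has C1-N7 at 1.49 Å at the reactant end of the path and C1-N7 at 1.73 Å at the transition state.

The forecast of 2.22 Å for C1-N7 is 0.49 Å longer than the calculated value. The guess that C1-N7 would stretch slightly further than C3-N5 does not hold: C3-N5 is the more stretched bond at the transition state.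

Lengths alone leave open how far the bonding has moved, and for that I need bond orders. The charges are IAO charges and the bond orders are of Wiberg's kind, in the IAO basis, at B3LYP-D3(BJ)/def2-SVP.

The two breaking bonds stand with C3-N5 with a bond order of 0.48 at the transition state and C1-N7 with a bond order of 0.65.

Around the rest of the ring the carbons show C3-C8 with a bond order of 1.36, C2-C1 with a bond order of 1.21 and C8-C2 with a bond order of 1.44.

The nitrogen pair has N7-N5 with a bond order of 2.39.

C3-N5 has covered 49% of the way to its product bond order, and C1-N7 has covered 33% of the way to its product bond order.

The two breaking bonds have made 41% of their change in bond order on average, and the saddle point has a synchronicity of 0.81 at the transition state.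

Along the path the bonds change in one stage.

On the look of the transition state as a whole: the blind forecast that the transition state would be early does not hold: the saddle point is central.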